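`COc1ccc(/[CH:2]=[CH:7]/[O:4][CH2:9][C:1]#[CH:3])cc1>>COc1ccc([C@H:2]([CH:3]=[C:1]=[CH2:9])[CH:7]=[O:4])cc1` and `O=[N+]([O-])c1ccc(/[CH:2]=[CH:7]/[O:4][CH2:9][C:1]#[CH:3])cc1>>O=[N+]([O-])c1ccc([C@H:2]([CH:3]=[C:1]=[CH2:9])[CH:7]=[O:4])cc1`.

The two reactions drawn here belong to one class: read from left to right, each is a propargyl Claisen-type [3,3]-sigmatropic rearrangement to an allene.

The single change between the two structures is the group on C2: a ring with a methoxy group in the 4-methoxyphenyl member, a ring with a nitro group in the 4-nitrophenyl member. Everything else in the two drawings is the same.

Each reactant is a propargyl ether of an enol. O4 links C7 of the alkene C2-C7 to the methylene carbon C9, and C9 carries the alkyne C1-C3, with a hydrogen on the end carbon C3. C2, the other alkene carbon, holds the aryl ring.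

The same bonds change in both members. C2-C3 forms, joining the alkene end to the alkyne end, and O4-C9 breaks. C7-O4 rises to a double bond, C2-C7 drops to a single bond, C9-C1 rises to a double bond and C1-C3 drops to a double bond. At the transition state the reacting atoms C2, C7, O4, C9, C1 and C3 form a ring of six atoms.

The aryl ring is attached directly to C2, an atom that gains a bond. The methoxy or nitro group stands further off, on the ring carbon opposite that attachment point and outside the six reacting atoms.

Each product is an aldehyde with C7 and O4 as its carbonyl. C2, next to the carbonyl, now carries a hydrogen, the aryl ring and the allene C3, C1, C9, which ends in a methylene at C9.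

Both media use one set of geometries, optimised in the gas phase; no lower barrier is named where the two lie within 1.0 kcal/mol; all barriers here are electronic energies from one level, B3LYP-D3(BJ)/def2-SVP; either member's barrier starts from the reactant at its lowest located minimum.

In the gas phase the barrier is 26.2 kcal/mol for the 4-methoxyphenyl member and 27.6 kcal/mol for the 4-nitrophenyl member, a gap of 1.4 kcal/mol with the 4-methoxyphenyl member as the lower.

In a conductor-like polarizable continuum model of acetonitrile the calculation gives 27.1 kcal/mol for the 4-methoxyphenyl member and 28.7 kcal/mol for the 4-nitrophenyl member, a gap of 1.6 kcal/mol with the 4-methoxyphenyl member as the lower.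

Going from the gas phase to the conductor-like model of acetonitrile, the barrier of the 4-methoxyphenyl member moves by +0.9 kcal/mol, that of the 4-nitrophenyl member by +1.1 kcal/mol: the gap (the 4-nitrophenyl member's barrier less the 4-methoxyphenyl member's) goes from +1.4 kcal/mol to +1.6 kcal/mol and so moves by 0.2 kcal/mol.

For the 79 pairs counted in this class, which 54 reactions make up, by size, the median move is 0.5 kcal/mol for a barrier and 0.4 kcal/mol for a gap, and eight gaps of ten move by 0.7 kcal/mol or less; counted over the 64 pairs whose gap is called in the gas phase: the same order in the conductor-like model of acetonitrile in 62, the other order in none, too close to call in 2; this pair is among those counted.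

As for a further pair of this class, take the gap in the gas phase as the estimate of the gap in the conductor-like model of acetonitrile, usually to within 0.7 kcal/mol; a single barrier moves further, though by less than twice as much: 0.5 kcal/mol in the median against 0.4 kcal/mol; what is counted is what the change of medium does to a pair's gap, not the error of the continuum model.

Here the gap moves by 0.2 kcal/mol, which is within the allowance of 0.7 kcal/mol; the 4-methoxyphenyl member has the lower barrier in the gas phase and in the conductor-like model of acetonitrile alike: the order holds.

How often such an estimate holds was counted on some computed cases of the class; for further cases it may hold less often.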